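`CC(C)C(C)(C)[S@@H+:3][SiH2-:5]`

As drawn, the sulfur atom S3 carries a tertiary alkyl group, a carbon with two methyl groups and an isopropyl group, beside H3 and Si5: `CC(C)C(C)(C)[S@@H+:3][SiH2-:5]>>CC(C)C(C)(C)[S:3][SiH3:5]`. The step drawn here, read from left to right, is a shift of a hydrogen from sulfur to silicon in the Lewis adduct of a silylene with a single thiol molecule, the second half of the insertion into the S-H bond, computed in the gas phase. In the reactant `CC(C)C(C)(C)[SH+:3][SiH2-:5]`, S3 holds a formal positive charge, and the neighbouring Si5, which bears two hydrogens, holds a formal negative charge. The alkyl carbon on S3 carries no hydrogen of its own. The S3-H3 bond breaks and the Si5-H3 bond forms in the same step, so H3 passes between two atoms that are already bonded to each other. The product `CC(C)C(C)(C)[S:3][SiH3:5]` is neutral: its new Si5-H3 bond gives silicon three hydrogens, and S3 now bears the alkyl group and Si5 with no formal charge. Geometries from B3LYP-D3(BJ)/def2-SVP; on them electronic energies in the gas phase, barriers from the reactant at its lowest located minimum. At B3LYP-D3(BJ)/def2-SVP this step's barrier is 17.8 kcal/mol, at ωB97M-V/def2-TZVP 21.7 kcal/mol: a move by +3.9 kcal/mol. In its class the 141 steps computed alike have a median move of +3.7 kcal/mol; the middle eight tenths reach from +2.9 kcal/mol to +4.8 kcal/mol: this step lies inside that span. Take the barrier at B3LYP-D3(BJ)/def2-SVP of a next step computed alike and add the median of its class; the barrier at ωB97M-V/def2-TZVP should lie within 1.1 kcal/mol of that: among the steps counted the allowance covered eight of ten or more. Taken as it is, this step's barrier at B3LYP-D3(BJ)/def2-SVP misses the one at ωB97M-V/def2-TZVP by 3.9 kcal/mol; the sum with the median, 21.5 kcal/mol, is 0.2 kcal/mol off, within the allowance. This step belongs to the 141 steps counted.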